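The bonds to be made and broken can be read from `Clc1ccc([Se@@:1]([CH2:2][CH3:4])=[O:7])cc1>>[CH2:4]=[CH2:2].Clc1ccc([Se:1][OH:7])cc1`. H4-O7 forms. H4-C4 breaks. C2-Se1 breaks as well. As drawn, from left to right, this step is a selenoxide syn elimination.

The reactant, `[CH3:4][CH2:2][Se@@:1](=[O:7])c1ccc(Cl)cc1`, is a selenoxide with three groups on selenium. Se1 bears the oxygen O7, drawn with a double bond to it, an ethyl group attached through its methylene carbon C2, and a six-membered carbon ring with a chlorine substituent. The chlorine stands on the ring carbon opposite the one joined to Se1. Selenium is drawn as a stereocentre with a defined configuration. The ethyl group consists of C2, which bears two hydrogens, and the methyl carbon C4, which bears three; H4 is one of those three. Five named atoms carry the change: Se1, C2, C4, H4 and O7. The chlorine and the carbon ring stand outside the list of bonds that change, and the ring stays on selenium from one side of the reaction to the other.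

The ethyl group leaves as the alkene `[CH2:4]=[CH2:2]`, ethene, in which C4-C2 rises to a double bond and each of the two carbons bears two hydrogens. The other product is `[OH:7][Se:1]c1ccc(Cl)cc1`, in which Se1 has two neighbours, the chlorine-bearing ring and O7. The link between selenium and oxygen is drawn single here, and O7 now bears the former H4 as a hydroxyl group.

Both barriers are electronic energies in the gas phase, counted from the reactant at its lowest located minimum, on geometries from B3LYP-D3(BJ)/def2-SVP. +0.3 kcal/mol: by so much this step's barrier moves from B3LYP/def2-SVP, 18.6 kcal/mol, to B3LYP-D3(BJ)/def2-SVP, 18.9 kcal/mol. Of its class 35 steps are computed alike: for them that move has a median of +0.6 kcal/mol, and eight of ten lie between -0.1 kcal/mol and +0.9 kcal/mol: this step lies inside that span. For a next step of this class computed alike: add the class's median to the barrier at B3LYP/def2-SVP and allow for 0.7 kcal/mol: in eight of ten or more of these steps the sum lay that near the barrier at B3LYP-D3(BJ)/def2-SVP. For this step too the sum came within the allowance: 19.2 kcal/mol, 0.3 kcal/mol from its barrier at B3LYP-D3(BJ)/def2-SVP; with nothing added the two barriers lie 0.3 kcal/mol apart; this step is one of the 35 steps counted. B3LYP-D3(BJ)/def2-SVP puts this step's barrier too low: on the same geometries ωB97M-V/def2-TZVP gives 26.7 kcal/mol.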